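`C=C/[CH:1]=[CH:9]\[CH:2]=[CH:8]/[CH2:7]C1CCC1>>C=C[CH2:1]/[CH:9]=[CH:2]\[CH:8]=[CH:7]\C1CCC1`

`C=C/[CH:1]=[CH:9]\[CH:2]=[CH:8]/[CH2:7]c1ccoc1>>C=C[CH2:1]/[CH:9]=[CH:2]\[CH:8]=[CH:7]\c1ccoc1`

Read from left to right, both reactions drawn here are of one class: each is a [1,5]-sigmatropic hydrogen shift.

Both reactions start from the same open chain, a conjugated triene. Its three double bonds are a terminal vinyl group, C9-C1 and C8-C2, with the vinyl group attached at C1. The chain ends at C7, a saturated carbon that bears H7, a second hydrogen and one further group. In both the cyclobutyl member and the 3-furyl member, the H7-C7 bond breaks and the H7-C1 bond forms, so H7 passes from C7 to C1 across the three carbons C8, C2 and C9. As drawn, C7-C8 and C2-C9 each rise to a double bond, and C8-C2 and C9-C1 each drop to a single bond.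

One group differs between the two reactions, and it stands on C7, the atom that loses H7: a cyclobutyl group in the cyclobutyl member, a 3-furyl group in the 3-furyl member. The first is a saturated ring of four carbons. The second is a furan ring of five atoms, one of them oxygen, attached through a ring carbon that has no bond to the oxygen. Each product has a conjugated diene ending at C7, which still bears the varied group. C1 is now a methylene carbon holding the former H7 and the untouched vinyl group.

All barriers here are electronic energies from one level, B3LYP-D3(BJ)/def2-SVP; one set of geometries, from the gas phase, serves both media; gaps of 1.0 kcal/mol or less are left uncalled; a barrier means, for both members, the height above the reactant at its lowest located minimum.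

The cyclobutyl member comes to a barrier of 39.7 kcal/mol in the gas phase, the 3-furyl member to one of 36.4 kcal/mol; the 3-furyl member's is the lower by 3.3 kcal/mol.

In a conductor-like polarizable continuum model of acetonitrile one finds a barrier of 40.6 kcal/mol for the cyclobutyl member and of 37.3 kcal/mol for the 3-furyl member; the 3-furyl member's is the lower by 3.3 kcal/mol.

Going from the gas phase to the conductor-like model of acetonitrile, the barrier of the cyclobutyl member moves by +0.9 kcal/mol, that of the 3-furyl member by +0.9 kcal/mol; the gap, the 3-furyl member's barrier less the cyclobutyl member's, stays at -3.3 kcal/mol: unchanged to the tenth.

Across 243 counted pairs of 139 reactions in this class, by size, the median move is 0.6 kcal/mol for a barrier and 0.1 kcal/mol for a gap, and eight gaps of ten move by 0.4 kcal/mol or less; of the 113 pairs whose gap is called in the gas phase, the order in the conductor-like model of acetonitrile is the same in 105, the reverse in none and too close to call in 8; this pair is among those counted.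

When a further pair of the class is taken up, the gap in the gas phase carries over to the conductor-like model of acetonitrile as it is, within 0.4 kcal/mol in eight cases of ten; against a gap's 0.1 kcal/mol, a barrier's own median move is 0.6 kcal/mol: twice as much or more; how true the continuum model is lies outside these numbers.

Worked on this pair: a move of 0.0 kcal/mol, within the allowance of 0.4 kcal/mol; the order of the two holds, with the 3-furyl member the lower in the gas phase as in the conductor-like model of acetonitrile.

How often such an estimate holds was counted on some computed cases of the class; for further cases it may hold less often.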